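Read the structures in `n1c(c[n:2]c2c1c(N)cc(c2)NC(=O)OC)-c1ccccc1.C=C[CH2:3][Br:7]>>O=C(Nc1cc(N)c2c(c1)[n+:2](cc(n2)-c1ccccc1)[CH2:3]C=C)OC.[Br-:7]`. In the substrate, N2 is a ring nitrogen with two ring neighbours: a carbon bearing one hydrogen and a fusion carbon shared with the benzene ring. The phenyl group stands on the carbon beyond the hydrogen-bearing one, and the amino and methyl carbamate groups sit on the benzene ring. In the allyl bromide, C3 is a methylene carbon that carries Br7 and the vinyl group.

Which bonds change? N2-C3 forms and C3-Br7 breaks. The product has a formal positive charge on N2, and bromide stands apart as an anion. The drawing shows a substitution of halide by the ring nitrogen of a pyridine-type heteroarene.

How high is the barrier of this step, and what becomes of that number when the kind of energy or the zero changes?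

Barriers count from the isolated molecules, as gas-phase electronic energy, unless noted. OrbMol v2 (a neural network potential) gave energies and coordinates. The step faces a barrier that comes to 25.7 kcal/mol above the separated molecules, in electronic energy. The path began from one initial conformer.

What does the same saddle point cost once free energy replaces the bare electronic energy? The treatment of low modes after Grimme places each vibration's entropy between that of a harmonic oscillator and that of a free rotor, closer to the rotor the softer the vibration, while zero-point energy and enthalpy stay harmonic. On this footing the step faces a barrier that comes to 39.7 kcal/mol above the separated molecules, in free energy (Grimme's treatment of low modes, 1 atm and 298 K). The barrier counted from the separate molecules goes up by 14.0 kcal/mol as free energy is used instead of electronic energy.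

What happens to the number when the zero moves to the minimum on the reactant side, where the two partners form one pair? Here the calculation reaches a barrier that comes to 32.3 kcal/mol above the two partners' complex, in electronic energy. The electronic barrier is 6.6 kcal/mol higher from the two partners' complex than from the separated molecules. The free-energy counterpart is a barrier that comes to 33.5 kcal/mol above the complex of both partners, in free energy. The potential was trained to match ωB97M-V/def2-TZVPD.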